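The bonds to be made in `[H]/[N:1]=[C:4](C)\[C:8](C)=[C:2](/C)O>>C[C@:4]12[NH:1][C@@:8]1(C)[C@:2]2(C)O` are C2-C4 and C8-N1. Nothing is severed outright in the drawing: C2-C8 drops to a single bond, and C4-N1 drops to a single bond. On the left stands an open chain. N1 carries its hydrogen and is doubly bonded to C4, C4 is joined to C8, and C8 is doubly bonded to C2, which bears the hydroxyl group. Each of the carbons C2, C4 and C8 carries one methyl group and keeps it, and N1 keeps its hydrogen. On the right, the four chain atoms are tied into two rings of three atoms, one made of N1, C4 and C8, the other of C2, C4 and C8, and the two rings share C4 and C8. At the saddle point, the reacting atoms form a ring of four atoms.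

The saddle point and the minima on both sides were optimised at B3LYP-D3(BJ)/def2-SVP, and every other level here is a single point on those structures. How high does the saddle point lie above the open chain, and where does the bicyclic product lie? How far do these numbers differ from level to level?

Energies are given in electronic energy at B3LYP-D3(BJ)/def2-SVP in the gas phase, unless something else is named, and a barrier is counted from the minimum at the reactant end of the path. The optimised structures give a barrier in electronic energy above the minimum at the reactant end of the path at B3LYP-D3(BJ)/def2-SVP in the gas phase that comes to 92.0 kcal/mol. For the step as a whole, the calculation has a 46.7 kcal/mol reaction energy in electronic energy between the minima at the two ends of the path at B3LYP-D3(BJ)/def2-SVP in the gas phase.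

Take away the dispersion term, and the single points yield a barrier in electronic energy above the minimum at the reactant end of the path at B3LYP/def2-SVP//B3LYP-D3(BJ)/def2-SVP in the gas phase that comes to 91.3 kcal/mol. The same single points give a 45.4 kcal/mol reaction energy in electronic energy between the minima at the two ends of the path at B3LYP/def2-SVP//B3LYP-D3(BJ)/def2-SVP in the gas phase. At B3LYP-D3(BJ)/def2-SVP, in electronic energy, the D3(BJ) dispersion term moves the barrier, counted from the minimum at the reactant end of the path, by 0.7 kcal/mol, which counts as about the same.

The last level changes both the functional and the basis set. Its single points yield a barrier in electronic energy above the minimum at the reactant end of the path at ωB97M-V/def2-TZVP//B3LYP-D3(BJ)/def2-SVP in the gas phase that comes to 93.9 kcal/mol. For the step as a whole, they give a 43.2 kcal/mol reaction energy in electronic energy between the minima at the two ends of the path at ωB97M-V/def2-TZVP//B3LYP-D3(BJ)/def2-SVP in the gas phase. Set against B3LYP-D3(BJ)/def2-SVP, ωB97M-V/def2-TZVP//B3LYP-D3(BJ)/def2-SVP raises the barrier, counted from the minimum at the reactant end of the path, by 1.8 kcal/mol, both in electronic energy in the gas phase.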